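Start with what sits on the reacting atoms. In `C[NH:1]/[C:6](C)=[CH:2]\O` the carbon C6 carries a methyl group and the nitrogen N1, and N1 holds a methyl group of its own plus the hydrogen H1. C6 is double-bonded to C2, which carries a hydroxyl group and one hydrogen. In `[H]/[N:9]=[CH:8]/O` the carbon C8 also carries a hydroxyl group and one hydrogen, and it is double-bonded to N9, which holds a single hydrogen.

The reaction as drawn is `C/[C:6](=[CH:2]/O)[NH:1]C.[H]/[N:9]=[CH:8]/O>>C/[C:6]([CH:2](O)[CH:8](O)[NH2:9])=[N:1]/C`. C2-C8 forms, N9-H1 forms and N1-H1 breaks. C2-C6 drops to a single bond, C6-N1 rises to a double bond and C8-N9 drops to a single bond. Six atoms make up the ring at the transition state: N1, C6, C2, C8, N9 and H1.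

The forecaster reasoned that the two partners would be strongly polarized toward each other, with C2 pushing onto C8. It reasoned that C2-C8 should therefore run ahead of the hydrogen shift. H1 should feel a strong pull only once charge had built on N9 and N1. The forecaster expected H1 to be still on N1 at the saddle, with the transfer finishing on the far side. The forecaster concluded that the path would run in two stages through one transition state. The saddle should sit roughly midway along the carbon-carbon distance, which would make it central. The forecaster expected the polarization and the cyclic relay of H1 to lower the barrier considerably.

To put figures on all this, energies are given in electronic energy at B3LYP-D3(BJ)/def2-SVP in the gas phase, unless something else is named, and a barrier is counted from the complex of the two partners. For the bonds, by bond order is meant the Wiberg bond order in the IAO basis, by charge the IAO charge.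

Where does the transition state lie? The transition state lies at 37% of the stretch of the path in which the bonds change. The blind forecast that the transition state would be central holds: judged by how far the bond changes have come, the transition state is central. Turn to the hydrogen H1: at the transition state, N1-H1 and N9-H1 are about equally far along. For the new carbon-carbon link, at the transition state, C2-C8 is less advanced than N9-H1.

How high is that saddle? Here the calculation arrives at a barrier of 31.7 kcal/mol in electronic energy above the complex of the two partners at B3LYP-D3(BJ)/def2-SVP in the gas phase. Beside it stands a barrier of 37.8 kcal/mol in electronic energy above the complex of the two partners at ωB97M-V/def2-TZVP//B3LYP-D3(BJ)/def2-SVP in the gas phase. The blind forecast of 22.0 kcal/mol for the barrier in electronic energy above the complex of the two partners at B3LYP-D3(BJ)/def2-SVP in the gas phase came out 9.7 kcal/mol too low.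

Keep an eye on C2, N9 and H1 from here on: at 50% of the stretch of the path in which the bonds change the electronic energy at B3LYP-D3(BJ)/def2-SVP in the gas phase is 29.1 kcal/mol above the complex of the two partners, with C2-C8 at 2.21 Å (bond order 0.44), N9-H1 at 1.06 Å (0.75), N1-H1 at 1.68 Å (0.14). As for the sequence, the blind forecast that C2-C8 would change before N1-H1 along the path has the numbers leaning against it: they put N1-H1 ahead, though not by enough on every measure for a firm call. The forecast that the path would run in two stages does not hold: along the path the bonds change in one stage.

Staying with the same three bonds at C2 and H1, at 98% of the stretch of the path in which the bonds change the electronic energy at B3LYP-D3(BJ)/def2-SVP in the gas phase is 6.9 kcal/mol above the complex of the two partners, with C2-C8 at 1.69 Å (bond order 0.84), N9-H1 at 1.02 Å (0.88), N1-H1 at 2.06 Å (0.03). At 98% of that stretch the path is not yet at its end: the energy there lies 13.0 kcal/mol above the minimum at the product end of the path. The calculation gives a -6.1 kcal/mol reaction energy in electronic energy between the minima at the two ends of the path at B3LYP-D3(BJ)/def2-SVP in the gas phase.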